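A: Here is the step: `C/[N:2]=[CH:8]/[C:6](CC#N)=[C:7](/C)[CH3:4]>>C[NH:2]/[CH:8]=[C:6](/CC#N)[C:7](C)=[CH2:4]`. N2 carries a methyl group and is doubly bonded to C8, which bears one hydrogen. C8 is joined to C6, which holds the cyanomethyl group. C6 is doubly bonded to C7, and C7 bears two methyl groups, one of them C4 with its hydrogen H4.

B: What must change to reach the right-hand side?

A: H4-N2 forms and H4-C4 breaks. C4-C7 rises to a double bond, and so does C6-C8, while C7-C6 and C8-N2 each drop to a single bond. The step drawn here, read from left to right, is a [1,5] sigmatropic shift of hydrogen from a methyl group, cis to the imine carbon and facing the lone pair of nitrogen, to the nitrogen of a 1-azadiene, giving a dienamine.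

B: What would a forecaster make of the height, from the structures alone?

A: The forecaster reasoned that the hydrogen would have to bridge C4 and N2 in a partly bonded arrangement. It reasoned that the chain would also have to fold into a ring. The forecaster argued that the lone pair on N2 should ease the climb a little, but the geometric cost should remain. The cyanomethyl group and the methyl group on C7 were expected to act as spectators.

B: And the balance between the two ends?

A: The forecaster reasoned that giving up the tetrasubstituted alkene for a terminal methylene would cost energy. It thought that trading the imine for an enamine would cost energy too. Conjugation of the nitrogen lone pair with the diene should pay some of that back, and the product should still lie above the reactant.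

B: Then to the calculation. On what terms do we quote it?

A: Energies are given in electronic energy at ωB97M-V/def2-TZVP//B3LYP-D3(BJ)/def2-SVP in the gas phase, unless something else is named, and a barrier is counted from the reactant at its lowest located minimum. On those terms the calculation finds a barrier in electronic energy above the reactant at its lowest located minimum at ωB97M-V/def2-TZVP//B3LYP-D3(BJ)/def2-SVP in the gas phase that comes to 32.0 kcal/mol.

B: And the forecast of that height?

A: The blind forecast of 35.0 kcal/mol for the barrier in electronic energy above the reactant at its lowest located minimum at ωB97M-V/def2-TZVP//B3LYP-D3(BJ)/def2-SVP in the gas phase lies 3.0 kcal/mol over the calculated value.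

B: What happens with zero-point energy included?

A: That kind of energy shows a barrier in electronic energy with zero-point energy above the reactant at its lowest located minimum at ωB97M-V/def2-TZVP//B3LYP-D3(BJ)/def2-SVP in the gas phase that comes to 29.1 kcal/mol.

B: And the enthalpy?

A: The enthalpy of activation is the heat taken up in going from the reactant to the transition state at constant pressure, with zero-point and thermal energy counted in. Here the saddle point stands at a barrier in enthalpy above the reactant at its lowest located minimum at ωB97M-V/def2-TZVP//B3LYP-D3(BJ)/def2-SVP in the gas phase that comes to 28.6 kcal/mol.

B: Free energy next?

A: Next comes a barrier in free energy (harmonic, 1 atm) above the reactant at its lowest located minimum at ωB97M-V/def2-TZVP//B3LYP-D3(BJ)/def2-SVP in the gas phase that comes to 29.7 kcal/mol. The Grimme treatment of the low modes yields a barrier in free energy (low modes after Grimme, 1 atm) above the reactant at its lowest located minimum at ωB97M-V/def2-TZVP//B3LYP-D3(BJ)/def2-SVP in the gas phase that comes to 29.7 kcal/mol.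

B: And the standard state?

A: For that change the harmonic treatment has a barrier in free energy (harmonic, 1 M) above the reactant at its lowest located minimum at ωB97M-V/def2-TZVP//B3LYP-D3(BJ)/def2-SVP in the gas phase that comes to 29.7 kcal/mol. The Grimme treatment has a barrier in free energy (low modes after Grimme, 1 M) above the reactant at its lowest located minimum at ωB97M-V/def2-TZVP//B3LYP-D3(BJ)/def2-SVP in the gas phase that comes to 29.7 kcal/mol.

B: Where does the step lead?

A: The path ends with a 1.6 kcal/mol reaction energy in electronic energy between the minima at the two ends of the path at ωB97M-V/def2-TZVP//B3LYP-D3(BJ)/def2-SVP in the gas phase. The same two minima show a 1.2 kcal/mol reaction energy in electronic energy between the minima at the two ends of the path at B3LYP-D3(BJ)/def2-SVP in the gas phase. The two molecules apart show a 5.9 kcal/mol reaction energy in electronic energy between the separate, relaxed molecules of the two sides at ωB97M-V/def2-TZVP//B3LYP-D3(BJ)/def2-SVP in the gas phase. The blind forecast of 6.0 kcal/mol for the reaction energy in electronic energy between the separate, relaxed molecules of the two sides at ωB97M-V/def2-TZVP//B3LYP-D3(BJ)/def2-SVP in the gas phase lies 0.1 kcal/mol over the calculated value and counts as a hit.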